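Two bonds have to be made in `CC[C:8](C)=[N+:6]=[N-:1].COC(=O)[CH:4]=[CH2:5]>>CC[C@:8]1(C)[N:6]=[N:1][CH2:5][C@@H:4]1C(=O)OC`: C8-C4 forms and N1-C5 forms, and in the same step C8-N6 and C4-C5 each drop to a single bond. Two molecules stand on the left. The diazo compound `CC[C:8](C)=[N+:6]=[N-:1]` carries a methyl group and an ethyl group on C8, and its chain of three atoms runs C8, N6, N1, with a formal plus charge on N6 and a formal minus charge on N1. Methyl acrylate `[CH2:5]=[CH:4]C(=O)OC` has its double bond between C4 and C5; C4 bears the ester group and one hydrogen, and C5 is a methylene end.

Now see which end of each molecule bonds to which. C8, the carbon end of the diazo chain, becomes bonded to C4, the carbon with the ester group. N1, the nitrogen end, becomes bonded to C5, the methylene end. So the ester group ends up on the carbon next to the one with the methyl and ethyl groups, and the methylene carbon ends up on nitrogen.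

Walk round the product `CC[C@:8]1(C)[N:6]=[N:1][CH2:5][C@@H:4]1C(=O)OC` as drawn: C8 to N6, N6 to N1, N1 to C5, C5 to C4, and C4 back to C8. That is a ring of five atoms, and both formal charges are gone. N6 and N1 are drawn doubly bonded on both sides of the arrow. C8 and C4 each carry four different groups in the product, and the drawn structure gives each of them one defined configuration. No atom is lost along the way. The calculation has one saddle point for this step, and there the reacting atoms form a ring of five atoms, with the ester carbonyl group s-trans to the reacting C4-C5 double bond.

Each number in a solvent rests on single points at the gas-phase geometries, in electronic energy at B3LYP-D3(BJ)/def2-SVP, and is set against the gas phase; the barrier is counted from the complex of the two partners; up to 0.5 kcal/mol counts as about the same. For this saddle point the calculation gives a barrier of 11.0 kcal/mol in the gas phase. With the conductor-like model, acetonitrile lowers the barrier by 0.7 kcal/mol; toluene lowers it by 0.4 kcal/mol: the second counts as about the same as in the gas phase. With SMD, acetonitrile lowers the barrier by 0.8 kcal/mol; toluene lowers it by 0.4 kcal/mol: the second counts as about the same as in the gas phase. For each solvent the two continuum models, the conductor-like one and SMD, give barriers within 0.5 kcal/mol of each other. The charges are IAO charges. C8 is the carbon with the methyl and ethyl groups, N6 and N1 are the inner and end nitrogens, C4 is the alkene carbon with the ester group and C5 is the methylene end, and at these atoms C8-C4 and N1-C5 form while C8-N6 and C4-C5 each drop to a single bond. The labelled atoms bear about as much charge, whatever its sign, at the transition state as at the reactant end of the path. Of every 100 steps computed alike whose labelled atoms bear about as much charge, signs aside, at the transition state, acetonitrile in the conductor-like model lowers the barrier in 48, leaves it about the same in 35 and raises it in 17: this step is one of the 48 with the lower barrier; in SMD acetonitrile lowers this step's barrier.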